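At the saddle point of `CO/[CH:9]=[CH:8]/[CH:1]=[CH2:3].COC(=O)[C:5]#[C:4]C(F)(F)F>>COC(=O)[C:5]1=[C:4](C(F)(F)F)[CH2:3][CH:1]=[CH:8][C@H:9]1OC`, the reacting atoms form a ring of six atoms: C3, C4, C5, C9, C8 and C1. The structures on the left show where that ring comes from. One molecule is a chain of four carbons, C9, C8, C1 and C3, with double bonds at C8-C9 and C3-C1; a methoxy group stands on C9, and C3 is a methylene end. The other molecule carries a triple bond between C4 and C5, with the trifluoromethyl group on C4 and the ester group on C5. The structure on the right shows what has to change. Two bonds form, C3-C4 and C9-C5, and these join the two ends of the chain to the two alkyne carbons. C3-C1 and C8-C9 each drop to a single bond, C1-C8 rises to a double bond, and C4-C5 is a double bond in the product. The step drawn here, read from left to right, is a Diels-Alder reaction with an alkyne as the dienophile. Turning an acyl group about its bond to the alkyne carbon can give more than one saddle point, and only one of them is given here, so its barrier is not shown to be the lowest; in a check of twelve reactions of ester and ketone alkynes (b3lyp-d3bj with def2-svp, three starts each, one group turned) two or three were found, the next about as high as the lowest on ten.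

The saddle point and the minima on both sides were optimised at B3LYP-D3(BJ)/def2-SVP in the gas phase, and each other level here is a single point on those geometries. Three questions are open. How high is the barrier at the level of the geometry? What does each other level give for this one saddle point? And how far does each of those numbers lie from the one at the level of the geometry?

What follows is electronic energy at B3LYP-D3(BJ)/def2-SVP in the gas phase, with each barrier counted from the separated molecules, wherever nothing else is named. For the geometry's own level, the calculation finds a 2.0 kcal/mol barrier at B3LYP-D3(BJ)/def2-SVP in the gas phase, in electronic energy, above the separated molecules. The single points open with a 12.9 kcal/mol barrier at B3LYP/def2-SVP//B3LYP-D3(BJ)/def2-SVP in the gas phase, in electronic energy, above the separated molecules. Next comes a 6.5 kcal/mol barrier at B3LYP-D3(BJ)/def2-TZVP//B3LYP-D3(BJ)/def2-SVP in the gas phase, in electronic energy, above the separated molecules. Three levels remain, each with its own basis set. The first of them yields a 5.1 kcal/mol barrier at M06-2X/6-31G(d)//B3LYP-D3(BJ)/def2-SVP in the gas phase, in electronic energy, above the separated molecules. The second yields a 6.2 kcal/mol barrier at M06-2X/6-311+G(d,p)//B3LYP-D3(BJ)/def2-SVP in the gas phase, in electronic energy, above the separated molecules. The series closes with an 8.8 kcal/mol barrier at M06-2X/def2-TZVP//B3LYP-D3(BJ)/def2-SVP in the gas phase, in electronic energy, above the separated molecules.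

What energy separates the two sides of the reaction at each of these levels? Taken in the same order, the levels begin with a reaction energy of -68.1 kcal/mol at B3LYP-D3(BJ)/def2-SVP in the gas phase, in electronic energy, between the separate, relaxed molecules of the two sides. The two single points that come next give a reaction energy of -57.0 kcal/mol at B3LYP/def2-SVP//B3LYP-D3(BJ)/def2-SVP in the gas phase, in electronic energy, between the separate, relaxed molecules of the two sides and a reaction energy of -59.1 kcal/mol at B3LYP-D3(BJ)/def2-TZVP//B3LYP-D3(BJ)/def2-SVP in the gas phase, in electronic energy, between the separate, relaxed molecules of the two sides. The three remaining levels begin with a reaction energy of -72.5 kcal/mol at M06-2X/6-31G(d)//B3LYP-D3(BJ)/def2-SVP in the gas phase, in electronic energy, between the separate, relaxed molecules of the two sides, followed by a reaction energy of -68.2 kcal/mol at M06-2X/6-311+G(d,p)//B3LYP-D3(BJ)/def2-SVP in the gas phase, in electronic energy, between the separate, relaxed molecules of the two sides. The series of reaction energies closes with a reaction energy of -64.9 kcal/mol at M06-2X/def2-TZVP//B3LYP-D3(BJ)/def2-SVP in the gas phase, in electronic energy, between the separate, relaxed molecules of the two sides.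

How far does each barrier lie from the one at the geometry's own level? The levels stand in the same order as before. To begin with, going from B3LYP-D3(BJ)/def2-SVP to B3LYP/def2-SVP//B3LYP-D3(BJ)/def2-SVP, in electronic energy in the gas phase, raises the barrier, counted from the separated molecules, by 10.9 kcal/mol. Next, going from B3LYP-D3(BJ)/def2-SVP to B3LYP-D3(BJ)/def2-TZVP//B3LYP-D3(BJ)/def2-SVP, in electronic energy in the gas phase, raises the barrier, counted from the separated molecules, by 4.5 kcal/mol. For the three remaining levels, going from B3LYP-D3(BJ)/def2-SVP to M06-2X/6-31G(d)//B3LYP-D3(BJ)/def2-SVP, in electronic energy in the gas phase, raises the barrier, counted from the separated molecules, by 3.1 kcal/mol. Then, going from B3LYP-D3(BJ)/def2-SVP to M06-2X/6-311+G(d,p)//B3LYP-D3(BJ)/def2-SVP, in electronic energy in the gas phase, raises the barrier, counted from the separated molecules, by 4.2 kcal/mol. Finally, going from B3LYP-D3(BJ)/def2-SVP to M06-2X/def2-TZVP//B3LYP-D3(BJ)/def2-SVP, in electronic energy in the gas phase, raises the barrier, counted from the separated molecules, by 6.8 kcal/mol.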